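`CC(C)/[CH:3]=[S+:5]/[O-:2].c1csc([C:6]#[CH:8])c1`

C3 carries an isopropyl group and a hydrogen, and it is doubly bonded to S5, which in turn bears O2. In the other molecule the thienyl group stands on C6, and C8 is the terminal carbon with its hydrogen. The step as drawn is `CC(C)/[CH:3]=[S+:5]/[O-:2].c1csc([C:6]#[CH:8])c1>>CC(C)[C@@H:3]1[S:5][O:2][CH:8]=[C:6]1c1cccs1`. The step drawn here, read from left to right, is a 1,3-dipolar cycloaddition of a sulfine (a thiocarbonyl oxide) to an alkyne.

Which bonds must change? C3-C6 forms and O2-C8 forms, and these new bonds close a five-membered ring of C3, S5, O2, C8 and C6. C3-S5 drops to a single bond, and C6-C8 drops to a double bond.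

How hard should this ring closure be? The forecaster expected a cost from bending the linear alkyne and pyramidalizing C3. It thought the soft, polarizable sulfine would help. It expected the thienyl group on C6 to lower the empty orbital of the alkyne and so to help as well. It argued that the isopropyl group on C3 would press against the thienyl group on C6 at the forming bond. The forecaster weighed these terms into one figure for the barrier.

How far down should the product lie? The forecaster reasoned that two new sigma bonds, one carbon-carbon and one carbon-oxygen, would repay the alkyne pi bond and the carbon-sulfur pi bond with energy to spare. It expected a further gain from conjugation of the ring double bond with the thienyl group. It thought the weak sulfur-oxygen linkage and the lost stabilization of the sulfine would temper that gain.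

Now the calculation. Energies are given in electronic energy at ωB97M-V/def2-TZVP//B3LYP-D3(BJ)/def2-SVP in the gas phase, unless something else is named, and a barrier is counted from the separated molecules. The climb to the saddle point comes out as a 21.9 kcal/mol barrier in electronic energy above the separated molecules at ωB97M-V/def2-TZVP//B3LYP-D3(BJ)/def2-SVP in the gas phase. The blind forecast of 19.0 kcal/mol for the barrier in electronic energy above the separated molecules at ωB97M-V/def2-TZVP//B3LYP-D3(BJ)/def2-SVP in the gas phase was 2.9 kcal/mol too low.

How high is the same saddle point above the complex that the two partners form? The calculation gives a 27.4 kcal/mol barrier in electronic energy above the complex of the two partners at ωB97M-V/def2-TZVP//B3LYP-D3(BJ)/def2-SVP in the gas phase. Counted from the complex of the two partners the barrier in electronic energy at B3LYP-D3(BJ)/def2-SVP in the gas phase is 8.5 kcal/mol higher than counted from the separated molecules. Keep basis-set superposition in mind: with a double-zeta basis, partners that sit close use each other's basis functions, so the complex and the saddle point both come out a few kcal/mol too low relative to the separated molecules.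

What do other levels give on the same geometries? Keeping the structures of the saddle point and of the minima on both sides as B3LYP-D3(BJ)/def2-SVP gave them, the barrier in electronic energy above the separated molecules in the gas phase is 9.8 kcal/mol at B3LYP-D3(BJ)/def2-SVP, 16.0 kcal/mol at M06-2X/6-311+G(d,p), 24.7 kcal/mol at ωB97X-D/def2-TZVP and 21.9 kcal/mol at ωB97M-V/def2-TZVP. Each of the other levels stands at its own distance from the starting one. In electronic energy in the gas phase, the change from B3LYP-D3(BJ)/def2-SVP to M06-2X/6-311+G(d,p)//B3LYP-D3(BJ)/def2-SVP raises the barrier, counted from the separated molecules, by 6.1 kcal/mol. In electronic energy in the gas phase, the change from B3LYP-D3(BJ)/def2-SVP to ωB97X-D/def2-TZVP//B3LYP-D3(BJ)/def2-SVP raises the barrier, counted from the separated molecules, by 14.9 kcal/mol.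

Then the medium changes. Going from the gas phase to a conductor-like polarizable continuum model of acetonitrile at B3LYP-D3(BJ)/def2-SVP, in electronic energy, raises the barrier, counted from the separated molecules, by 4.0 kcal/mol, and going from the gas phase to the SMD (solvation model based on density) continuum model of acetonitrile at B3LYP-D3(BJ)/def2-SVP, in electronic energy, raises the barrier, counted from the separated molecules, by 3.6 kcal/mol. Going from the gas phase to a conductor-like polarizable continuum model of toluene at B3LYP-D3(BJ)/def2-SVP, in electronic energy, raises the barrier, counted from the separated molecules, by 2.1 kcal/mol, and going from the gas phase to the SMD (solvation model based on density) continuum model of toluene at B3LYP-D3(BJ)/def2-SVP, in electronic energy, raises the barrier, counted from the separated molecules, by 2.3 kcal/mol.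

Where does the step lead? On the energy of the whole step, the blind forecast of -37.0 kcal/mol for the reaction energy in electronic energy between the separate, relaxed molecules of the two sides at ωB97M-V/def2-TZVP//B3LYP-D3(BJ)/def2-SVP in the gas phase was 16.2 kcal/mol too high. The step ends with a -53.2 kcal/mol reaction energy in electronic energy between the separate, relaxed molecules of the two sides at ωB97M-V/def2-TZVP//B3LYP-D3(BJ)/def2-SVP in the gas phase. The path has a -47.3 kcal/mol reaction energy in electronic energy between the minima at the two ends of the path at ωB97M-V/def2-TZVP//B3LYP-D3(BJ)/def2-SVP in the gas phase. The same path also shows a -57.6 kcal/mol reaction energy in electronic energy between the minima at the two ends of the path at B3LYP-D3(BJ)/def2-SVP in the gas phase.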